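The forecaster had the structures on the page and the list of bonds that change, and that was all. It could see the atoms and how they are joined. It could see no energy, no length at the transition state, and nothing on how far any bond had come by then.

The step as drawn is `C[N+:6](C)([O-:9])[CH2:5]/[CH:3]=[CH:2]/C1OCCO1>>C[N:6](C)[O:9][C@@H:2](C1OCCO1)[CH:3]=[CH2:5]`. As drawn, from left to right, this step is a [2,3]-Meisenheimer rearrangement of an allylic amine oxide.

Take the left side as any synthetic chemist would. N6 carries two methyl groups and a formal positive charge, and O9 is bonded to it with a formal negative charge. C5 is the methylene that ties nitrogen to the double bond between C3 and C2. C2 also bears a dioxolane ring of five atoms, an acetal. On the right side O9 is bonded to C2 and still to N6, and C5 has become the end of a new double bond. C2-O9 forms and C5-N6 breaks. C2-C3 drops to a single bond and C3-C5 rises to a double bond.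

From these drawings the forecaster reasoned that O9 would attack C2 as the bond from C5 to the cationic nitrogen gave way. It pictured both bonds as long and partial at the transition state. The forecaster argued that a strong new carbon-oxygen bond should make the step strongly exothermic. It concluded that the transition state should be early and look like the reactant, with C5-N6 stretched but unbroken and C2-O9 still long. The forecaster judged that the dioxolane group on C2 would leave the approach of the oxygen open and would change the barrier only slightly. The forecaster reasoned from this family of rearrangements to a single figure for the barrier in enthalpy. For the geometry it guessed a length for each bond, with the breaking C5-N6 slightly longer than the forming C2-O9, and it expected a reactant-like, loosely bound transition state.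

Now to the calculation. The level is ωB97M-V/def2-TZVP//B3LYP-D3(BJ)/def2-SVP in the gas phase, the energies are given in enthalpy and a barrier is counted from the minimum at the reactant end of the path, unless something else is named. Over the whole step it delivers a reaction energy of -14.0 kcal/mol at ωB97M-V/def2-TZVP//B3LYP-D3(BJ)/def2-SVP in the gas phase, in enthalpy, between the minima at the two ends of the path. The climb from the amine oxide to the saddle point comes out as a barrier of 18.1 kcal/mol at ωB97M-V/def2-TZVP//B3LYP-D3(BJ)/def2-SVP in the gas phase, in enthalpy, above the minimum at the reactant end of the path. The blind forecast of 22.0 kcal/mol for the barrier in enthalpy above the minimum at the reactant end of the path at ωB97M-V/def2-TZVP//B3LYP-D3(BJ)/def2-SVP in the gas phase lies 3.9 kcal/mol over the calculated value.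

Next, the geometry of the saddle point. The bond to nitrogen starts as C5-N6 measuring 1.56 Å at the reactant end of the path. The same bond at the saddle point shows C5-N6 measuring 2.18 Å at the transition state. The forecast of 2.15 Å for C5-N6 is 0.03 Å shorter than the calculated value and counts as a hit. The new bond between oxygen and carbon shows C2-O9 measuring 2.16 Å. The forecast of 2.05 Å for C2-O9 is 0.11 Å shorter than the calculated value and counts as a hit. Next comes C2-O9 measuring 1.43 Å at the product end of the path.

Lengths alone leave open how much bonding each partial link still carries. The charges are IAO charges and the bond orders are of Wiberg's kind, in the IAO basis, at B3LYP-D3(BJ)/def2-SVP. The saddle point carries a bond order of 0.31 for C2-O9 at the transition state and a bond order of 0.33 for C5-N6. Along the three-carbon chain the calculation has a bond order of 1.45 for C3-C5 and a bond order of 1.48 for C2-C3.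

The charges can be followed atom by atom, each from the amine oxide to the saddle point. The oxygen has a charge of -0.70 e on O9 at the reactant end of the path, then a charge of -0.48 e on O9 at the transition state. The nitrogen has a charge of 0.28 e on N6 at the reactant end of the path, then a charge of 0.15 e on N6 at the transition state. The carbon parting from nitrogen shows a charge of -0.16 e on C5 at the reactant end of the path, then a charge of -0.24 e on C5 at the transition state. The carbon receiving oxygen shows a charge of -0.13 e on C2 at the reactant end of the path, then a charge of -0.06 e on C2 at the transition state.

The motion across the saddle point comes with a single imaginary frequency of 158i cm-1. Of the stretching of the two forming and breaking bonds in the imaginary mode, C2-O9 makes up 50%, and of the stretching of the two forming and breaking bonds in the imaginary mode, C5-N6 makes up 50%. The path runs in one stage.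

How far has each bond come at that point? C2-O9 stands at 32% of its change in bond order at the transition state, and C5-N6 stands at 61% of its change in bond order. On average the two forming and breaking bonds stand at 47% of their change in bond order. C5-N6 is further along than C2-O9 at the transition state, and along the path C5-N6 changes before C2-O9. The blind forecast that the transition state would be early does not hold: this is a central transition state.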